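The bonds to be made and broken are read from the labelled reaction `O=c1o[cH:6][cH:8][cH:9][cH:7]1.C[C:5](c1ccc(F)cc1)=[CH2:4]>>C[C@@:5]1(c2ccc(F)cc2)[C@H:6]2OC(=O)[C@H:7]([CH:9]=[CH:8]2)[CH2:4]1`. The step drawn here, read from left to right, is a Diels-Alder reaction of a 2-pyrone with an alkene. Two new carbon-carbon bonds have to be made, C7-C4 and C6-C5, and no bond is cleaved outright. Three double bonds of the reactants change: C7-C9 and C8-C6 in the pyrone each drop to a single bond, and C4-C5 in the alkene drops to a single bond. C9-C8, drawn as a single bond between the two double bonds of the pyrone, rises to a double bond.

The pyrone `O=c1[cH:7][cH:9][cH:8][cH:6]o1` is a six-membered unsaturated lactone. Its ring holds the carbonyl carbon, the ring oxygen and the four carbons C6, C8, C9 and C7, which make up the diene, and each of these four carries one hydrogen. The two ends of the diene differ: C6 is bonded to the ring oxygen, C7 to the carbonyl carbon. The alkene `[CH2:4]=[C:5](C)c1ccc(F)cc1` has both of its substituents on one carbon: C5 bears a methyl group and a phenyl ring with fluorine in the para position, and C4 is a methylene end. As drawn, the reaction joins C5 to the oxygen-bearing end C6, and the methylene end C4 to the carbonyl-bearing end C7.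

New in the product `C[C@:5]1(c2ccc(F)cc2)[CH2:4][C@H:7]2[CH:9]=[CH:8][C@@H:6]1OC2=O` is a six-membered carbocycle of C4, C5, C6, C8, C9 and C7. The molecule is now a bridged bicyclic lactone with C6 and C7 as bridgeheads, linked by three bridges of two atoms each: the ring oxygen with the carbonyl carbon, C8 with C9, and C5 with C4. C5 is a quaternary carbon, and C4 is a methylene group between C5 and C7. The product is drawn as one stereoisomer, with its configuration specified at C5, C6 and C7.

Both barriers count from the separated molecules, at B3LYP-D3(BJ)/def2-SVP, with geometries and harmonic frequencies of that level, as ideal gases at 298.15 K and 1 atm each; in this class two molecules meet at the saddle point. The Gibbs free energy of activation is the electronic barrier plus the changes in zero-point energy and thermal enthalpy, plus the entropy term, which is minus the temperature times the change in entropy. The barrier goes from 16.4 kcal/mol in electronic energy to 31.9 kcal/mol in free energy: by +15.5 kcal/mol. By itself the entropy term is +14.7 kcal/mol: two molecules that moved freely are one unit at the saddle point, and that motion is now vibration. Over 34 counted reactions of the class: a median of +15.5 kcal/mol, +14.8 kcal/mol to +16.1 kcal/mol for four in five; here it lies inside that range. Among these reactions a correction of +15.5 kcal/mol brought the electronic barrier to the one in free energy, within a margin of 0.7 kcal/mol, in at least four cases in five. Here: 16.4 kcal/mol plus 15.5 kcal/mol makes 31.9 kcal/mol, against 31.9 kcal/mol computed: 0.0 kcal/mol apart, inside the margin.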